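`O=[C:6]1[CH2:9][C:8](C2CCC2)=[C:7](Cl)[CH2:2][O:5]1`

The question is what replacing the cyclobutyl group on C8 by a methoxy group does to the loss of carbon dioxide from this six-membered ring, and what differs at the transition state. C9-C6 and C2-O5 have to break, and the ring comes apart into carbon dioxide and a chlorinated diene. In the same step, O5-C6 rises to a double bond, C9-C8 and C7-C2 each rise to a double bond, and C8-C7 drops to a single bond. The cyclobutyl member is `O=[C:6]1[CH2:9][C:8](C2CCC2)=[C:7](Cl)[CH2:2][O:5]1` and the methoxy member is `CO[C:8]1=[C:7](Cl)[CH2:2][O:5][C:6](=O)[CH2:9]1`; they differ in the group on C8 and in nothing else. The group sits on an atom that keeps both its ring neighbours, right beside C9, the carbon that parts from C6. C2-O5 lies beyond C7. How high is the barrier in each member? How far has each breaking bond come at the transition state, what charge sits on the reacting atoms, and where does the step end?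

The energies need a convention: the level is ωB97M-V/def2-TZVP//B3LYP-D3(BJ)/def2-SVP in the gas phase and the energies are given in electronic energy, unless something else is named; a barrier is counted from the reactant at its lowest located minimum. In the calculation, from the methoxy member to the cyclobutyl member the barrier in electronic energy above the reactant at its lowest located minimum at ωB97M-V/def2-TZVP//B3LYP-D3(BJ)/def2-SVP in the gas phase goes up by 9.6 kcal/mol, from 35.8 kcal/mol to 45.4 kcal/mol. For comparison, the barrier in electronic energy above the reactant at its lowest located minimum at B3LYP-D3(BJ)/def2-SVP in the gas phase for the methoxy member, 32.5 kcal/mol, is lower than that for the cyclobutyl member, 39.7 kcal/mol.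

For the two transition states, charges are IAO charges and bond orders are Wiberg bond orders in the IAO basis, at B3LYP-D3(BJ)/def2-SVP. The bond beside the group comes up for inspection: how far has C9-C6 moved? The share of its change in bond order that C9-C6 has made at the transition state of the methoxy member, 25%, is smaller than that at the transition state of the cyclobutyl member, 33%. Next stand C2-O5 and the carbons C2 and C6. The two members are about the same in the share of its change in bond order that C2-O5 has made, the charge on C2 and the charge on C6, all at the transition state. How do the two breaking bonds stand against each other within each member? At the transition state of the cyclobutyl member, C2-O5 is further along than C9-C6, and C2-O5 is further along than C9-C6 at the transition state of the methoxy member. Where on the path does the saddle point lie? The transition state is central in both members. Where does the step end, once carbon dioxide has left? The reaction energy in electronic energy between the separate, relaxed molecules of the two sides at ωB97M-V/def2-TZVP//B3LYP-D3(BJ)/def2-SVP in the gas phase for the methoxy member, -3.0 kcal/mol, is lower than that for the cyclobutyl member, 2.5 kcal/mol.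

At O5, the atom parting from C2, the charge on O5 at the transition state of the methoxy member, -0.46 e, is more negative than that at the transition state of the cyclobutyl member, -0.43 e. At C9, the atom parting from C6, the charge on C9 at the transition state of the methoxy member, -0.35 e, is more negative than that at the transition state of the cyclobutyl member, -0.31 e. Does the barrier go along with the charge on C9 in this pair? In this pair the lower barrier in electronic energy above the reactant at its lowest located minimum at ωB97M-V/def2-TZVP//B3LYP-D3(BJ)/def2-SVP in the gas phase goes with the more negative charge on C9 at the transition state.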